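`COCC[C:8]1(F)[N:1]=[N:5]1>>COCC[C:8]F.[N:1]#[N:5]`

`N#CC[C:8]1([F:3])[N:1]=[N:5]1>>N#CC[C:8][F:3].[N:1]#[N:5]`

The pair shown is made of two reactions of a single class: from left to right as drawn, a loss of dinitrogen from a diazirine to a carbene each time.

The methoxymethyl member and the cyano member share one left-hand core: a three-membered ring of C8, N1 and N5, with a fluorine atom and a methylene carbon attached to C8. Each right-hand side consists of two separate molecules. One is dinitrogen, made of N1 and N5; the other is the carbene centred on C8, which carries the fluorine atom and the methylene carbon. The bonds C8-N1 and C8-N5 are gone on the right-hand side, and N1-N5, drawn double on the left-hand side, is drawn triple on the right-hand side. The one group that is changed is the substituent on the methylene carbon: a methoxymethyl group in the methoxymethyl member, a cyano group in the cyano member. On each side of both reactions, that methylene carbon stands between this group and C8.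

Two reaction energies within 1.0 kcal/mol of each other are too close to call; otherwise the more negative one is named as the lower; what is compared throughout is the electronic reaction energy in the gas phase; the structures of reactants and products were optimised once, at B3LYP-D3(BJ)/def2-SVP, and both levels use them; a reaction energy is, for both members, the difference between the separate, relaxed molecules of the two sides, left-hand side subtracted from right-hand side.

At B3LYP-D3(BJ)/def2-SVP the reaction energy of the methoxymethyl member is 14.7 kcal/mol and that of the cyano member 12.1 kcal/mol: a difference of 2.6 kcal/mol, and the cyano member lies lower.

At ωB97M-V/def2-TZVP, 8.3 kcal/mol is computed as the reaction energy of the methoxymethyl member, 5.9 kcal/mol as that of the cyano member, so that the cyano member lies 2.4 kcal/mol lower.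

The cyano member's reaction energy less the methoxymethyl member's equals the energy of an exchange on paper, in which the cyano member's reaction runs forwards and the methoxymethyl member's backwards.

Putting ωB97M-V/def2-TZVP in place of B3LYP-D3(BJ)/def2-SVP shifts the methoxymethyl member's reaction energy by -6.4 kcal/mol and the cyano member's by -6.2 kcal/mol: the difference goes from -2.6 kcal/mol to -2.4 kcal/mol, a change of 0.2 kcal/mol.

For this class the count runs over 102 pairs, which draw on 78 reactions: the median sizes are 6.2 kcal/mol for the shift of a reaction energy and 0.4 kcal/mol for the change of a difference; in eight pairs out of ten the change stays at 0.9 kcal/mol or less; of 64 pairs with a lower member at B3LYP-D3(BJ)/def2-SVP, that member is still the lower at ωB97M-V/def2-TZVP in 55, the other one in none, and the call is too close in 9; this pair is part of that count.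

Looking ahead to the next pair of this class, carry the difference at B3LYP-D3(BJ)/def2-SVP over unchanged; eight times out of ten the difference at ωB97M-V/def2-TZVP lies within 0.9 kcal/mol of that; the lower member stays the lower in 55 of 64 pairs that can be ranked; the 0.4 kcal/mol of a difference compares with 6.2 kcal/mol for a reaction energy on its own: at least double; the accuracy of either level is not what these counts test.

Held against that rule, this pair's difference changes by 0.2 kcal/mol, within the rule's 0.9 kcal/mol; the ranking is the same both times: the cyano member lies lower at B3LYP-D3(BJ)/def2-SVP and at ωB97M-V/def2-TZVP.

How often such an estimate holds was counted on some computed cases of the class; for further cases it may hold less often.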